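`CS[C:7]([O:1][CH2:4][C:8](OC(C)=O)=[CH2:2])=[S:3]`

I begin with the ring. Six atoms make it up: O1, C7, S3, C2, C8 and C4. I walk round it once. C7 carries O1 and S3, and outside the ring it also carries the methylthio group. O1 is joined to C4 by a single bond. C4 is a methylene carbon joined to C8. C8 bears the acetoxy group outside the ring and is double-bonded to C2, a terminal methylene. S3 is double-bonded to C7. Between S3 and C2 the drawing has no bond, and that gap is where the ring closes.

I write the step down as drawn: `CS[C:7]([O:1][CH2:4][C:8](OC(C)=O)=[CH2:2])=[S:3]>>CS[C:7](=[O:1])[S:3][CH2:2][C:8](OC(C)=O)=[CH2:4]`. As drawn, from left to right, this step is a concerted [3,3] rearrangement of an O-allylic thiono compound to the S-allylic thiolo compound.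

I read the changes off the two sides. S3-C2 forms. O1-C4 breaks. C7-O1 rises to a double bond. S3-C7 drops to a single bond. C4-C8 rises to a double bond. C8-C2 drops to a single bond. The acetoxy group stays on C8, and the methylthio group stays on C7. In the calculation the ring atoms form a boat at the saddle point.

Three things are open for me: where the saddle point lies, how high it stands, and how O1-C4 and S3-C2 change relative to each other. I fix my terms now. What follows is electronic energy at B3LYP-D3(BJ)/def2-SVP in the gas phase wherever nothing else is named, with each barrier counted from the minimum at the reactant end of the path. Bond orders are Wiberg bond orders in the IAO basis.

The atoms to watch are S3 and C2, with O1 and C4 beside them. At 1% of the stretch of the path in which the bonds change the electronic energy at B3LYP-D3(BJ)/def2-SVP in the gas phase is 13.8 kcal/mol above the minimum at the reactant end of the path, with S3-C2 at 2.83 Å (bond order 0.04), O1-C4 at 1.49 Å (0.85).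

Where does the transition state lie? The transition state lies at 36% of the stretch of the path in which the bonds change. I go back to S3 and C2, and to O1 and C4. At 36% of the stretch of the path in which the bonds change the electronic energy at B3LYP-D3(BJ)/def2-SVP in the gas phase is 25.7 kcal/mol above the minimum at the reactant end of the path, with S3-C2 at 2.59 Å (bond order 0.30), O1-C4 at 1.93 Å (0.41).

How high is that climb? The calculation has a 25.7 kcal/mol barrier in electronic energy above the minimum at the reactant end of the path at B3LYP-D3(BJ)/def2-SVP in the gas phase. Beside it stands a 32.9 kcal/mol barrier in electronic energy above the minimum at the reactant end of the path at ωB97M-V/def2-TZVP//B3LYP-D3(BJ)/def2-SVP in the gas phase.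

I write that down and turn to the two drawn bonds. Do O1-C4 and S3-C2 change together or one after the other? Along the path O1-C4 changes before S3-C2. Which of the two has come further at the saddle point? At the transition state, S3-C2 is less advanced than O1-C4. For the profile, the path has a single stage. How far have the bond changes come on average at the transition state? Judged by how far the bond changes have come at the transition state, 43% on average (under 40% early, over 60% late), the transition state is central; the per cent of the stretch says where it lies on the way, which is another measure.

The point at 36% of the stretch of the path in which the bonds change is not the path's end: its energy stands 37.3 kcal/mol above the minimum at the product end of the path. The step as drawn has a -11.6 kcal/mol reaction energy in electronic energy between the minima at the two ends of the path at B3LYP-D3(BJ)/def2-SVP in the gas phase.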